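Which bonds have to be made and broken in `C=C[N:1]=[N+:4]=[N-:9].C[C:6]#[C:3]c1ncco1>>C=C[n:1]1[n:4][n:9][c:3](-c2ncco2)[c:6]1C`, and what barrier does the calculation give for this step? As drawn, from left to right, this step is a 1,3-dipolar cycloaddition of an azide to an alkyne. The bonds to be made are N1-C6 and N9-C3, and the drawing shows no bond broken outright. The azide `C=C[N:1]=[N+:4]=[N-:9]` is a chain of three nitrogens: N1 carries a vinyl group and is doubly bonded to N4, which has a formal positive charge, and N4 is doubly bonded to N9, which has a formal negative charge and no substituent. The alkyne `C[C:6]#[C:3]c1ncco1` has the triple bond C6-C3, with a methyl group on C6 and an oxazole ring on C3, joined through the ring carbon that lies between the ring oxygen and the ring nitrogen. The product has no formal charges, and N1, N4, N9, C3 and C6 make up its new five-membered triazole ring. In that ring N1 bears the vinyl group, C6 the methyl group and C3 the oxazole ring, while C6-C3, N1-N4 and N4-N9 are now ring bonds. Counted from the complex of the two partners: electronic energies, gas phase, geometries from B3LYP-D3(BJ)/def2-SVP throughout. From B3LYP-D3(BJ)/def2-SVP to ωB97M-V/def2-TZVP this step's barrier goes from 23.1 kcal/mol to 26.4 kcal/mol: by +3.3 kcal/mol. Its class, 34 steps computed alike, has a median of +3.9 kcal/mol for that change, with eight of ten from +3.1 kcal/mol to +5.0 kcal/mol: this step lies inside that span. For a next step computed alike expect the barrier at ωB97M-V/def2-TZVP within 1.1 kcal/mol of its barrier at B3LYP-D3(BJ)/def2-SVP plus the class's median: the sum lay that near in eight of ten or more of the steps counted. If nothing is added, this step's barrier at B3LYP-D3(BJ)/def2-SVP is 3.3 kcal/mol off the one at ωB97M-V/def2-TZVP; the class's median added gives a sum of 27.0 kcal/mol, 0.6 kcal/mol away: within the allowance. This step is not among the 34 steps counted.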